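In the reaction `CC[C:3]1=[CH:2][O:9][C:7]1(C)C>>CC[C:3]([CH:2]=[O:9])=[C:7](C)C`, an ethyl group sits on C3, one hydrogen on C2 and two methyl groups on C7. As drawn, from left to right, this step is a four-electron ring opening of a 2H-oxete. The reactant `CC[C:3]1=[CH:2][O:9][C:7]1(C)C` is a single molecule built on a four-membered ring of three carbon atoms and one oxygen atom, with one carbon-carbon double bond in the ring. The product `CC[C:3]([CH:2]=[O:9])=[C:7](C)C` is a single open-chain molecule, an isomer of the reactant, and it carries an aldehyde group joined to a carbon-carbon double bond with four substituents. O9-C7 breaks, and the ring opens at that bond. C2-C3, the double bond of the ring, drops to a single bond. C3-C7 rises to a double bond, the carbon-carbon double bond of the product. O9-C2 rises to a double bond, the carbonyl group of the aldehyde. C7, a saturated carbon in the reactant, is an alkene carbon in the product. C2, an alkene carbon in the reactant, is the carbonyl carbon in the product, and its hydrogen makes the group an aldehyde. For both reaction energies the reactant side's energy is taken off the product side's: a difference between the reactant and the product, each at its lowest located minimum; the class is one in which one molecule becomes another; geometries, harmonic frequencies and energies are all computed at B3LYP-D3(BJ)/def2-SVP in the gas phase. A correction of -0.6 kcal/mol leads from this step's reaction energy of -23.0 kcal/mol in electronic energy to -23.6 kcal/mol with zero-point energy. Every vibration keeps some energy even at absolute zero, its zero-point energy; the number of molecules stays the same, so no free motion is traded for vibration: the correction comes from vibrations that have grown stiffer or softer. Over 14,077 computed steps of every class in which one molecule becomes another (up to 26 non-hydrogen atoms), the corrections centre on a median of 0.0 kcal/mol, with four in five between -0.9 kcal/mol and +1.8 kcal/mol; without a class to go by, the estimate is the electronic reaction energy itself, give or take 1.8 kcal/mol. Within the class, over 319 counted steps, the correction has its median at -0.5 kcal/mol; -0.9 kcal/mol to -0.2 kcal/mol holds four of five; this step lies inside that range. The class's rule gives a further step's reaction energy with zero-point energy as its electronic reaction energy less 0.5 kcal/mol, give or take 0.4 kcal/mol, that range's farthest reach from its median; neither margin says how accurate a reaction energy is at this level: each measures the spread of the correction. This step by the coarser rule: -23.0 kcal/mol unchanged, against -23.6 kcal/mol from the calculation, a gap of 0.6 kcal/mol, inside that rule's margin of 1.8 kcal/mol. The class's rule, worked likewise: -23.0 kcal/mol less 0.5 kcal/mol gives -23.5 kcal/mol, 0.1 kcal/mol from the computed -23.6 kcal/mol, inside the class's margin of 0.4 kcal/mol; the nearer estimate is the class's.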